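`[H]/N=[CH:6]\[O:13][C:1](/C=N/[H])=[N:2]/[H]>>[H]/N=[CH:6]\[NH:2][C:1](/C=N/[H])=[O:13]` is the first reaction and `C[C:11](=[C:9]=N)[NH:3][CH2:7]C>>[H]/N=[CH:9]/[C:11](C)=[NH+:3]\[CH-:7]C` is the second reaction. How close to each other do the barriers of the two lie, the shift of an iminomethyl group from oxygen to nitrogen and the transfer of a hydrogen from one carbon to another, in electronic energy at the start of the series and in free energy at its end?

The first reaction starts from `[H]/N=[CH:6]\[O:13][C:1](/C=N/[H])=[N:2]/[H]`, an open chain built of carbon, nitrogen, oxygen and hydrogen. Its centre is the oxygen O13, which holds two carbon atoms by single bonds. One of them is C6, the carbon of an iminomethyl group: it bears one hydrogen and a double bond to a nitrogen that bears a hydrogen of its own. The other is C1, which carries three things: the single bond to O13, a double bond to N2, and a further iminomethyl group bound through its carbon. N2 bears one hydrogen. C6 and N2 are the two ends of the chain C6, O13, C1, N2. Four bonds change. C6-N2 forms and C6-O13 breaks, and with these two changes the iminomethyl group passes from oxygen to nitrogen. C1-O13 rises to a double bond, and C1-N2 drops to a single bond. At the saddle point the reacting atoms C6, O13, C1 and N2 form a ring of four. The product `[H]/N=[CH:6]\[NH:2][C:1](/C=N/[H])=[O:13]` has a carbonyl group at C1 that the reactant lacked, and N2 is now a nitrogen with three single bonds, to C1, to C6 and to its hydrogen. Every hydrogen stays on the atom that held it at the start: three on nitrogen and two on carbon.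

The second reaction starts from `C[C:11](=[C:9]=N)[NH:3][CH2:7]C`. N3 is an amine nitrogen with one hydrogen and two carbon neighbours. One neighbour is C7, the methylene carbon of an ethyl group, which bears a methyl group, H7 and one further hydrogen. The other neighbour is C11, which bears a methyl group and a double bond to C9. C9 in turn is doubly bonded to a terminal nitrogen that bears a hydrogen. Two double bonds meet at C9, which holds no hydrogen of its own. C9-H7 forms and C7-H7 breaks: the hydrogen passes from the methylene carbon to the central carbon of the cumulated pair. C11-C9 drops to a single bond. In the product `[H]/N=[CH:9]/[C:11](C)=[NH+:3]\[CH-:7]C` C9 is the carbon of an iminomethyl group, with the former H7 and a double bond to its nitrogen. The bond between the methyl-bearing carbon and N3 is drawn double there, N3 carries a positive formal charge, and C7, left with one hydrogen, a methyl group and its bond to N3, carries a negative one.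

Both reactions turn one open-chain molecule into an isomer of itself, and both end with an iminomethyl group bound to a carbon that is doubly bonded to a heteroatom. The drawings differ in several respects. The first reaction contains oxygen and has its hydrogens on imine carbons and nitrogens alone; the second reaction contains no oxygen and has two methyl groups. The first reaction moves a carbon atom with its whole group between two heteroatoms; the second reaction moves a single hydrogen between two carbons. The product of the first reaction is drawn without formal charges, that of the second reaction with two. Sorted by the atoms at the ends of the changing bonds, one or more of the bonds that form or break in the second reaction end at a hydrogen atom, in the first reaction none does; both start from one molecule and end as one.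

All barriers here stand at ωB97M-V/def2-TZVP on geometries from B3LYP-D3(BJ)/def2-SVP in the gas phase; each barrier is counted from the minimum at the reactant end of the path. Temperature 298.15 K; zero-point and thermal terms from a frequency calculation at B3LYP-D3(BJ)/def2-SVP. For the first reaction, in kcal/mol: 36.2 in electronic energy, 34.4 with zero-point energy, 34.1 as an enthalpy, 34.9 as a free energy (harmonic, 1 atm), 34.8 as a free energy (low modes after Grimme, 1 M). The second reaction's barrier in kcal/mol: electronic energy 37.2; with zero-point energy 34.3; enthalpy 33.9; free energy (harmonic, 1 atm) 34.8; free energy (low modes after Grimme, 1 M) 34.6. A move of the standard state from 1 atm to 1 M changes neither free-energy barrier: one species goes in and one saddle point comes out in each reaction. What is left of the last step once the standard state is set aside, about -0.1 in the first reaction and about -0.1 kcal/mol in the second, is the low modes' treatment after Grimme.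

For the shift of the iminomethyl group through a ring of four reacting atoms, -1.8 kcal/mol is the first reaction's zero-point step; the 2,894 reactions from one molecule with no hydrogen among the atoms whose bonds form or break, whose changing bonds close a ring of four, have a median of -1.9, with the first tenth at -3.3 and the last at -0.8 kcal/mol: it lies between the two tenths. The hydrogen H7 travels from the carbon C7 to the carbon C9, and among the 830 reactions from one molecule, where a hydrogen goes from carbon to carbon, the zero-point step has a median of -3.7 and its first and last tenth at -5.2 and -2.7 kcal/mol: the second reaction's, -2.9 kcal/mol, lies between these two tenths. With the group shift and the hydrogen transfer set side by side, adding zero-point energy moves the second reaction's barrier by -2.9 and the first reaction's by -1.8 kcal/mol: the second reaction's step is the lower by 1.1 kcal/mol. Counting off the drawings gives five bonds to hydrogen in `[H]/N=C\OC(/C=N/[H])=N/[H]` and ten in `C[CH2:7][NH:3][C:11](C)=[C:9]=N`; above 2,500 cm-1 the first reaction has five modes in the reactant and five at the saddle point, the second ten and nine; in both the first count equals the number of bonds to hydrogen atoms. Among the ten is C7-H7, the bond that breaks, and of the two zero-point steps the modes above 2,500 cm-1 give +0.3 in the first reaction and -4.2 kcal/mol in the second, 4.5 kcal/mol apart, the lower in the second reaction; all other modes together give -2.1 in the first and +1.3 kcal/mol in the second. For the hydrogen transfer set against the group shift, as in 79 of 100 pairs of this kind, the reaction with a hydrogen among the atoms whose bonds form or break has the lower zero-point step. In the second reaction the bond to hydrogen that is being broken has lost its stiff stretch at the saddle point: that motion has become the way over the barrier; half a quantum of a stretch near 3,000 cm-1, some 4 kcal/mol, is no longer there to be paid. Between the shift of the iminomethyl group and the transfer of H7, the two barriers lie within 1.0 kcal/mol of each other at both ends of the series, in electronic energy and in free energy (low modes after Grimme, 1 M).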